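`C[N-:8][N+:7]#[C:4]C(F)(F)F.N#C[C:9](C#N)=[CH2:2]`

A methyl group sits on N8 of `C[N-:8][N+:7]#[C:4]C(F)(F)F`, and a trifluoromethyl group sits on C4, with N7 between them; N8 bears the negative formal charge and N7 the positive one. Two cyano groups sit on C9 of `N#C[C:9](C#N)=[CH2:2]`, and C2 is a methylene end. One molecule stands on the product side: `C[N:8]1[N:7]=[C:4](C(F)(F)F)[C:9](C#N)(C#N)[CH2:2]1`. The step drawn here, read from left to right, is a 1,3-dipolar cycloaddition of a nitrile imine to an alkene.

Which bonds are new in the product? There are two: C4-C9 is one and N8-C2 the other. Each joins an end of the three-atom chain N8, N7, C4 to an end of the double bond between C9 and C2.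

Which bonds are gone? None is lost outright: C9-C2 drops to a single bond, and C4-N7, drawn triple on the left, is drawn double on the right. The product is drawn with no formal charges.

What does the product hold at these atoms? A ring of five atoms closes, with N8, N7, C4, C9 and C2 in sequence round it. N8 has three neighbours: the methyl carbon, N7 and C2. C9 has four carbon neighbours: C4, C2 and one carbon of each cyano group.

The comparison is of electronic energies in the gas phase; the geometries come from B3LYP-D3(BJ)/def2-SVP and stay the same at both levels; reaction energies are differences between the separate, relaxed molecules of the two sides. This step's reaction energy is -59.7 kcal/mol at B3LYP-D3(BJ)/def2-SVP and -64.1 kcal/mol at ωB97M-V/def2-TZVP: a shift of -4.4 kcal/mol. Among the 323 steps counted for this class, the median shift is -5.1 kcal/mol and eight of ten fall between -6.4 kcal/mol and -2.9 kcal/mol; this step is among those counted and lies inside that span. On a further step of the class, take 5.1 kcal/mol off its reaction energy at B3LYP-D3(BJ)/def2-SVP to estimate the one at ωB97M-V/def2-TZVP, with a margin of 2.2 kcal/mol, as far as that span reaches from the median; it is the shift's spread that the margin measures: how near either level comes to the true value is another matter. On this step: -59.7 kcal/mol less 5.1 kcal/mol gives -64.8 kcal/mol; the calculation at ωB97M-V/def2-TZVP has -64.1 kcal/mol; the two values lie 0.7 kcal/mol apart, inside the margin.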